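What happens when these two molecules react, and how high is the barrier they have to cross?

Let us take it slowly and begin at the reactant end of the path, with the two partners exactly as drawn. Here is the reaction, with labels on the reacting atoms: `CC[N+:9](=[CH2:8])[O-:4].C[C:6](C)=[CH:2]C(F)F>>CC[N:9]1[CH2:8][C:6](C)(C)[C@@H:2](C(F)F)[O:4]1`. As drawn, from left to right, this step is a 1,3-dipolar cycloaddition of a nitrone to an alkene.

Read the left partner, `[CH2:8]=[N+:9]([O-:4])CC`, atom by atom. N9 carries a formal positive charge and an ethyl group. O4, bonded to N9, carries a formal negative charge. C8 is a methylene end, joined to N9 by a double bond. Now the right partner, `C[C:6](C)=[CH:2]C(F)F`. Its double bond runs between C6 and C2. C6 bears two methyl groups, while C2 bears one hydrogen and the difluoromethyl group.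

Turn to the other side of the arrow, `CC[N:9]1[CH2:8][C:6](C)(C)[C@@H:2](C(F)F)[O:4]1`. Here a ring of five atoms stands: N9, C8, C6, C2 and O4, in that order around the ring. The formal charges are gone. The ethyl group is still on N9, the two methyl groups are still on C6, and the difluoromethyl group is still on C2.

So two bonds form, C8-C6 and O4-C2. In the drawing, C8-N9 drops to a single bond, and C6-C2 drops to a single bond.

Two conventions will carry us through the numbers. The level is B3LYP-D3(BJ)/def2-SVP in the gas phase, the energies are given in electronic energy and a barrier is counted from the complex of the two partners, unless something else is named. Also, bond orders are Wiberg bond orders in the IAO basis and charges are IAO charges.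

Now we can follow the path. Where does the transition state lie? 51% of the stretch of the path in which the bonds change lies before the transition state. How far have the two forming bonds changed at that saddle point? At the transition state the two forming bonds stand, on average, at 41% of their change in bond order; under 40% counts as early and over 60% as late, so it is central; the per cent of the stretch measures something else, the place on the way. At the transition state the reacting atoms form a ring of five atoms, and its shape is endo, with the difluoromethyl group as the reference group.

Look now at the pairs C8-C6 and O4-C2: once 50% of the stretch of the path in which the bonds change lies behind, the electronic energy at B3LYP-D3(BJ)/def2-SVP in the gas phase has come to 16.9 kcal/mol above the complex of the two partners; C8-C6 measures 2.13 Å (bond order 0.41), O4-C2 measures 2.13 Å (0.33).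

How high is the barrier, then? The calculation gives a barrier of 16.9 kcal/mol at B3LYP-D3(BJ)/def2-SVP in the gas phase, in electronic energy, above the complex of the two partners. Right beside it stands a barrier of 21.3 kcal/mol at ωB97M-V/def2-TZVP//B3LYP-D3(BJ)/def2-SVP in the gas phase, in electronic energy, above the complex of the two partners. The path runs in one stage.

Keep your eye on the same two pairs of atoms, C8-C6 and O4-C2, on the far side of the saddle point: once 74% of the stretch of the path in which the bonds change lies behind, the electronic energy at B3LYP-D3(BJ)/def2-SVP in the gas phase has come to 8.8 kcal/mol above the complex of the two partners; C8-C6 measures 1.80 Å (bond order 0.77), O4-C2 measures 1.91 Å (0.62).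

From the point at 74% of that stretch the energy has 27.8 kcal/mol yet to fall to the minimum at the product end of the path. The step as a whole carries a -19.0 kcal/mol reaction energy at B3LYP-D3(BJ)/def2-SVP in the gas phase, in electronic energy, between the minima at the two ends of the path.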